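What must be known before a barrier means anything? Begin with the groups on the drawn atoms: `CS[c:8]1o[cH:6][cH:1][cH:7]1.N#Cc1cccc([CH:4]=[O:3])c1>>CS[C@:8]12O[C@H:6]([CH:1]=[CH:7]1)[C@@H:4](c1cccc(C#N)c1)[O:3]2`. C8 carries the methylthio group and is bonded to the ring oxygen. C6, on the other side of that oxygen, carries a hydrogen. In the partner, C4 is the aldehyde carbon, double-bonded to O3 and attached to a benzene ring with a cyano group in the meta position. Two bonds form: C6-C4 and C8-O3. C4-O3 drops to a single bond, as do C6-C1 and C7-C8, and C1-C7 rises to a double bond. At the transition state the reacting atoms form a ring of six atoms, and its shape is exo.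

The step drawn here, read from left to right, is a hetero-Diels-Alder reaction of a diene with a heterodienophile.

How high is the saddle point of this step, and what exactly does that question ask? A height needs a zero and a kind of energy. Unless something else is named, barriers are counted from the separated molecules and given in electronic energy, in the gas phase, at ωB97M-V/def2-TZVP//B3LYP-D3(BJ)/def2-SVP. On that footing the calculation arrives at a barrier of 20.9 kcal/mol at ωB97M-V/def2-TZVP//B3LYP-D3(BJ)/def2-SVP in the gas phase, in electronic energy, above the separated molecules.

Does that figure survive the vibrations? With zero-point energy included, the computed value is a barrier of 22.2 kcal/mol at ωB97M-V/def2-TZVP//B3LYP-D3(BJ)/def2-SVP in the gas phase, in electronic energy with zero-point energy, above the separated molecules. Put as a shift, the barrier, counted from the separated molecules, rises by 1.3 kcal/mol when electronic energy with zero-point energy takes the place of electronic energy at B3LYP-D3(BJ)/def2-SVP in the gas phase.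

And enthalpy? The same saddle point now stands at a barrier of 21.5 kcal/mol at ωB97M-V/def2-TZVP//B3LYP-D3(BJ)/def2-SVP in the gas phase, in enthalpy, above the separated molecules. Measured as a shift from the bare energy, the barrier, counted from the separated molecules, moves by 0.6 kcal/mol when enthalpy takes the place of electronic energy at B3LYP-D3(BJ)/def2-SVP in the gas phase: the two values count as about the same.

The next quantity needs a definition. The free energy of activation is the Gibbs energy of the saddle point minus that of the starting molecules, each in its standard state.

What does it come to for this pair? The calculation assigns a barrier of 35.6 kcal/mol at ωB97M-V/def2-TZVP//B3LYP-D3(BJ)/def2-SVP in the gas phase, in free energy (harmonic, 1 atm), above the separated molecules. As a shift, the barrier, counted from the separated molecules, rises by 14.7 kcal/mol when free energy (harmonic, 1 atm) takes the place of electronic energy at B3LYP-D3(BJ)/def2-SVP in the gas phase.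

Does the treatment of the low modes matter? The answer for the Grimme treatment is a barrier of 36.7 kcal/mol at ωB97M-V/def2-TZVP//B3LYP-D3(BJ)/def2-SVP in the gas phase, in free energy (low modes after Grimme, 1 atm), above the separated molecules.

What remains open is the standard state. The harmonic treatment then has a barrier of 33.7 kcal/mol at ωB97M-V/def2-TZVP//B3LYP-D3(BJ)/def2-SVP in the gas phase, in free energy (harmonic, 1 M), above the separated molecules. The Grimme treatment has a barrier of 34.8 kcal/mol at ωB97M-V/def2-TZVP//B3LYP-D3(BJ)/def2-SVP in the gas phase, in free energy (low modes after Grimme, 1 M), above the separated molecules.

Where does the step lead? The path has a reaction energy of 15.2 kcal/mol at B3LYP-D3(BJ)/def2-SVP in the gas phase, in electronic energy, between the minima at the two ends of the path. It also has a reaction energy of 7.2 kcal/mol at ωB97M-V/def2-TZVP//B3LYP-D3(BJ)/def2-SVP in the gas phase, in electronic energy, between the minima at the two ends of the path.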